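What exactly should I quote as the barrier for this azide and this ring ketone?

Let us read the groups off the drawing first: `C=C[N:4]=[N+:3]=[N-:9].CO[C:1]1=[CH:2]CCC1=O>>C=C[N:4]1[N:3]=[N:9][C@@H:2]2CCC(=O)[C@:1]12OC`. The vinyl group sits on N4, and N9 is the free end of the azide. In the other partner, C1 carries the methoxy group and stands next to the ketone carbon. C2 carries one hydrogen and a ring methylene. The new bonds N4-C1 and N9-C2 close a five-membered ring of N4, N3, N9, C2 and C1, and C1-C2 and N3-N4 each drop to a single bond. As drawn, from left to right, this step is a 1,3-dipolar cycloaddition of an azide to an alkene.

How high should the climb be? The forecaster reasoned that the vinyl group must be partly decoupled from the azide. It reasoned that the fully substituted C1 would resist the approach of N4. The forecaster expected the conjugation with the ketone to be lost as well. Relief in the five-membered ring and the strong polarization of the partners should help. For the overall energy, the forecaster argued that trading two pi bonds for two sigma bonds would be strongly downhill and that lost conjugation and the fused framework with its quaternary centre would spend part of the gain.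

Now for numbers. Unless something else is named, barriers are counted from the separated molecules and given in electronic energy, in the gas phase, at ωB97M-V/def2-TZVP//B3LYP-D3(BJ)/def2-SVP. The saddle point stands at a barrier of 18.8 kcal/mol above the separated molecules, in electronic energy at ωB97M-V/def2-TZVP//B3LYP-D3(BJ)/def2-SVP in the gas phase. The blind forecast of 20.0 kcal/mol for the barrier in electronic energy above the separated molecules at ωB97M-V/def2-TZVP//B3LYP-D3(BJ)/def2-SVP in the gas phase lies 1.2 kcal/mol over the calculated value and counts as a hit.

That is the bare electronic energy, so let us walk through the other kinds. The first stop brings a barrier of 19.7 kcal/mol above the separated molecules, in electronic energy with zero-point energy at ωB97M-V/def2-TZVP//B3LYP-D3(BJ)/def2-SVP in the gas phase. The enthalpy of activation is the heat content of the saddle point minus that of the separated molecules, with vibrational and thermal energy counted in. Here the calculation gives a barrier of 19.2 kcal/mol above the separated molecules, in enthalpy at ωB97M-V/def2-TZVP//B3LYP-D3(BJ)/def2-SVP in the gas phase. Free energy comes next, with a barrier of 32.7 kcal/mol above the separated molecules, in free energy (harmonic, 1 atm) at ωB97M-V/def2-TZVP//B3LYP-D3(BJ)/def2-SVP in the gas phase. At B3LYP-D3(BJ)/def2-SVP in the gas phase, free energy (harmonic, 1 atm) in place of electronic energy raises the barrier, counted from the separated molecules, by 13.9 kcal/mol. Another treatment of the low modes yields a barrier of 33.3 kcal/mol above the separated molecules, in free energy (low modes after Grimme, 1 atm) at ωB97M-V/def2-TZVP//B3LYP-D3(BJ)/def2-SVP in the gas phase. A change of standard state gives a barrier of 30.8 kcal/mol above the separated molecules, in free energy (harmonic, 1 M) at ωB97M-V/def2-TZVP//B3LYP-D3(BJ)/def2-SVP in the gas phase. With both changes the value is a barrier of 31.4 kcal/mol above the separated molecules, in free energy (low modes after Grimme, 1 M) at ωB97M-V/def2-TZVP//B3LYP-D3(BJ)/def2-SVP in the gas phase.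

Now the level of theory. The barrier in electronic energy above the separated molecules in the gas phase, always with the saddle point and the minima on both sides as optimised at B3LYP-D3(BJ)/def2-SVP, comes to 10.4 kcal/mol at B3LYP-D3(BJ)/def2-SVP, 15.8 kcal/mol at B3LYP-D3(BJ)/def2-TZVP, 10.7 kcal/mol at PBE0-D3(BJ)/def2-SVP and 18.8 kcal/mol at ωB97M-V/def2-TZVP. Take the basis set first: with B3LYP-D3(BJ)/def2-SVP as the reference, B3LYP-D3(BJ)/def2-TZVP//B3LYP-D3(BJ)/def2-SVP gives a barrier, counted from the separated molecules, that is 5.4 kcal/mol higher, in electronic energy in the gas phase. Then the functional: with B3LYP-D3(BJ)/def2-SVP as the reference, PBE0-D3(BJ)/def2-SVP//B3LYP-D3(BJ)/def2-SVP moves the barrier, counted from the separated molecules, by no more than 0.3 kcal/mol, in electronic energy in the gas phase: the two values count as about the same.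

Where does the step lead? The path closes with a reaction energy that comes to -21.5 kcal/mol between the minima at the two ends of the path, in electronic energy at ωB97M-V/def2-TZVP//B3LYP-D3(BJ)/def2-SVP in the gas phase. The geometry's own level records a reaction energy that comes to -15.1 kcal/mol between the minima at the two ends of the path, in electronic energy at B3LYP-D3(BJ)/def2-SVP in the gas phase. The step also shows a reaction energy that comes to -26.9 kcal/mol between the separate, relaxed molecules of the two sides, in electronic energy at ωB97M-V/def2-TZVP//B3LYP-D3(BJ)/def2-SVP in the gas phase. The blind forecast of -28.0 kcal/mol for the reaction energy in electronic energy between the separate, relaxed molecules of the two sides at ωB97M-V/def2-TZVP//B3LYP-D3(BJ)/def2-SVP in the gas phase lies 1.1 kcal/mol under the calculated value and counts as a hit.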